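At the reactant end of the path stand two separate molecules, the azide `COC[N:8]=[N+:9]=[N-:5]` and the alkyne `COC(OC)[C:4]#[CH:2]`. The step as drawn runs `COC[N:8]=[N+:9]=[N-:5].COC(OC)[C:4]#[CH:2]>>COC[n:8]1[n:9][n:5][c:4](C(OC)OC)[cH:2]1`. As drawn, from left to right, this step is a 1,3-dipolar cycloaddition of an azide to an alkyne.

In the azide the chain of three nitrogens runs N8, N9, N5. N8 carries the methoxymethyl group, N9 a positive formal charge and N5 a negative one. In the alkyne, C2-C4 is drawn as a triple bond; C2 carries the hydrogen and C4 the dimethoxymethyl group.

Two bonds form, N8-C2 and N5-C4. N8, the nitrogen with the methoxymethyl group, bonds to C2, the carbon with the hydrogen. N5, the open end of the azide, bonds to C4, the carbon with the dimethoxymethyl group. Each of these four atoms takes part in one new bond, and each keeps the group or the hydrogen that it has in the drawing. The product `COC[n:8]1[n:9][n:5][c:4](C(OC)OC)[cH:2]1` holds a five-membered ring and carries no formal charge. In that ring N9 stands between N8 and N5, and C2 and C4 are neighbours.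

The pairs to watch on the way are N8 with C2 and N5 with C4. Unless something else is named, barriers are counted from the complex of the two partners and given in electronic energy, in the gas phase, at B3LYP-D3(BJ)/def2-SVP. By bond order is meant the Wiberg bond order in the IAO basis, by charge the IAO charge.

Take the distances N8-C2 and N5-C4 on the climb: in the calculation, once 25% of the stretch of the path in which the bonds change lies behind, the electronic energy at B3LYP-D3(BJ)/def2-SVP in the gas phase has come to 17.2 kcal/mol above the complex of the two partners; N8-C2 measures 2.24 Å (bond order 0.22), N5-C4 measures 2.26 Å (0.22).

The saddle point comes next. Where does the transition state lie? 31% of the stretch of the path in which the bonds change lies before the transition state.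

Which distances do N8-C2 and N5-C4 have there? Once 31% of the stretch of the path in which the bonds change lies behind, the electronic energy at B3LYP-D3(BJ)/def2-SVP in the gas phase has come to 17.6 kcal/mol above the complex of the two partners; N8-C2 measures 2.17 Å (bond order 0.29), N5-C4 measures 2.19 Å (0.29).

Is that transition state early or late? Early or late is judged here by the bond orders: on average the two forming bonds have come 22% of their way at the transition state (early under 40%, late over 60%), which makes it early; the place on the way, in per cent of the stretch, is a second measure.

How high does it stand? The calculation arrives at a barrier of 17.6 kcal/mol at B3LYP-D3(BJ)/def2-SVP in the gas phase, in electronic energy, above the complex of the two partners. Beside it stands a barrier of 21.9 kcal/mol at ωB97M-V/def2-TZVP//B3LYP-D3(BJ)/def2-SVP in the gas phase, in electronic energy, above the complex of the two partners.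

Now the order of events. Do N8-C2 and N5-C4 change together, or one after the other? Along the path N8-C2 and N5-C4 change together.

How do the two bonds stand against each other at the transition state? N8-C2 and N5-C4 are about equally far along at the transition state.

At which place on the stretch does each bond reach the middle of its change? N8-C2 is half changed at 55% of the stretch of the path in which the bonds change; N5-C4 is half changed at 56% of that stretch.

On the descent the bonds to look at are again N8-C2 and N5-C4; in the computed path, once 76% of the stretch of the path in which the bonds change lies behind, the electronic energy at B3LYP-D3(BJ)/def2-SVP in the gas phase has come to 21.0 kcal/mol below the complex of the two partners; N8-C2 measures 1.68 Å (bond order 0.93), N5-C4 measures 1.64 Å (0.97).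

The point at 76% of that stretch is not the path's end: its energy stands 47.6 kcal/mol above the minimum at the product end of the path. The calculation gives a -68.6 kcal/mol reaction energy at B3LYP-D3(BJ)/def2-SVP in the gas phase, in electronic energy, between the minima at the two ends of the path.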